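`O=[c:9]1[o:3][c:7](-c2ccc(Cl)o2)[n:2][s:5]1`

Which bonds change in this step, and what sits at the atoms that react?

Start with the groups on the reacting atoms: C7 carries a furan ring, joined through the furan carbon next to the furan oxygen, with a chlorine atom on the other carbon next to that oxygen, and C9 carries a carbonyl oxygen outside its ring. The whole step as drawn is `O=[c:9]1[o:3][c:7](-c2ccc(Cl)o2)[n:2][s:5]1>>O=[C:9]=[O:3].Clc1ccc([C:7]#[N+:2][S-:5])o1`. The step drawn here, read from left to right, is a loss of carbon dioxide from a 1,3,4-oxathiazol-2-one to a nitrile sulfide.

The reactant is a five-membered ring in which C9 is bonded to O3 and S5, O3 to C7, C7 to N2, and N2 to S5. On the product side stand two molecules. One is carbon dioxide, `O=[C:9]=[O:3]`, made of C9, O3 and the carbonyl oxygen. The other is the nitrile sulfide `[S-:5][N+:2]#[C:7]c1ccc(Cl)o1`, a chain of C7, N2 and S5 with the chlorofuran group on C7. Two ring bonds are gone: C7-O3 breaks and S5-C9 breaks. No bond joins two atoms that were apart in the reactant. C9-O3 rises to a double bond, and C7-N2 is drawn as a triple bond. The nitrile sulfide carries formal charges, plus on N2 and minus on S5, and the reactant carries none.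

The comparison is of electronic energies in the gas phase; each reaction energy is taken between the separate, relaxed molecules of the two sides; one set of geometries, optimised at B3LYP-D3(BJ)/def2-SVP, serves both levels. This step's reaction energy reads 13.2 kcal/mol at B3LYP-D3(BJ)/def2-SVP and 22.0 kcal/mol at ωB97M-V/def2-TZVP: the reaction energy shifts by +8.8 kcal/mol. Within the class, over 261 counted steps, the shift has a median of +7.5 kcal/mol, eight of ten from +6.1 kcal/mol to +9.0 kcal/mol; among those counted, this step lies inside that span. With a further step of this class in hand, add 7.5 kcal/mol to its reaction energy at B3LYP-D3(BJ)/def2-SVP to estimate the one at ωB97M-V/def2-TZVP, give or take 1.5 kcal/mol, that span's farthest reach from its median; that margin is on the change of level alone. For this step the rule yields 13.2 kcal/mol plus 7.5 kcal/mol, that is 20.7 kcal/mol, against 22.0 kcal/mol at ωB97M-V/def2-TZVP; the two values lie 1.3 kcal/mol apart, inside the margin.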